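Notes to self on a five-ring cycloaddition, forecast against calculation. What the forecaster could see: the two drawn structures, the list of bonds that change, and the level and medium asked for. What it could not see: any computed length, energy, charge or bond order.

The structures as drawn: partner A is `[CH:1]#[N+:5][CH2-:6]`, which bears C1, N5 and C6, and partner B is `COC(=O)[C:3]#[C:2]C(F)(F)F`, which bears C2 and C3. In partner A the three labelled atoms run in a chain, with a formal positive charge on N5 and a formal negative charge on the methylene carbon C6. In partner B the triple bond carries a trifluoromethyl group on C2 and a methyl ester group on C3. The whole reaction is `[CH:1]#[N+:5][CH2-:6].COC(=O)[C:3]#[C:2]C(F)(F)F>>COC(=O)[C:3]1=[C:2](C(F)(F)F)[CH:1]=[N:5][CH2:6]1`. C1-C2 forms and C6-C3 forms, so a five-membered ring closes in the product `COC(=O)C1=C(C(F)(F)F)C=NC1`.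

Now the forecast. The forecaster reasoned that the filled frontier orbital of the dipole would donate into a low-lying empty orbital of the alkyne, since both alkyne carbons carry withdrawing groups. It reasoned that the dipole would need little bending to reach the ring geometry, so the barrier above the complex should be low. The forecaster thought C6 the better donor end and C3 the better acceptor site, probably mistakenly (the usual picture gives those roles to the methine carbon C1 and to C2, β to the ester), so it expected C6-C3 to be the shorter of the two new contacts at the saddle point. It expected C1-C2 to stay long, since it judged C1 only weakly nucleophilic (again probably a mistake, as C1 is usually the more nucleophilic end) and the trifluoromethyl group on C2 to be in the way. With a low barrier and reactants that should be hardly distorted, the forecaster concluded that the transition state would come early.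

On to the optimised saddle point, geometry to begin with. The reacting atoms form a ring of five atoms there, and the mode that carries the system across has a single imaginary frequency of 182i cm-1. The contact between the methine end of partner A and the carbon with the trifluoromethyl group shows a C1-C2 distance of 2.38 Å at the transition state. The forecast of 2.60 Å for C1-C2 was 0.22 Å too long. At the other end, between the methylene carbon and the ester-bearing carbon, the calculation finds a C6-C3 distance of 2.80 Å. For this contact, the forecast of 2.25 Å for C6-C3 was 0.55 Å too short. Side by side, C1-C2 at the transition state, 2.38 Å, is shorter than C6-C3, 2.80 Å. In the motion itself, C1-C2 makes up 79% of the stretching of the two forming bonds in the imaginary mode.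

Next question: how far along are the bonds? A convention to note: by bond order is meant the Wiberg bond order in the IAO basis, by charge the IAO charge, at B3LYP-D3(BJ)/def2-SVP. In these terms C1-C2 stands at 15% of its change in bond order at the transition state, and C6-C3 stands at 8% of its change in bond order. The triple bond of partner B appears as C2-C3 with a bond order of 2.56. As for electron flow between the molecules, partner A has given up 0.20 e of charge at the transition state. The orbital energies go with that direction, because the gap from the HOMO of partner B to the LUMO of partner A at B3LYP-D3(BJ)/def2-SVP, 7.9 eV, is larger than the gap from the HOMO of partner A to the LUMO of partner B at B3LYP-D3(BJ)/def2-SVP, 3.7 eV. About the path as a whole, along the path the bonds change in one stage. Where the saddle point sits: the blind forecast that the transition state would be early holds: the transition state is early.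

Last, the energies. The convention for them: barriers are counted from the complex of the two partners; unless something else is named they are given in electronic energy, in the gas phase, at ωB97M-V/def2-TZVP//B3LYP-D3(BJ)/def2-SVP. The ring closure comes with a reaction energy of -99.9 kcal/mol in electronic energy between the minima at the two ends of the path at ωB97M-V/def2-TZVP//B3LYP-D3(BJ)/def2-SVP in the gas phase. How high is the climb out of the complex? The answer is a barrier in electronic energy above the complex of the two partners at ωB97M-V/def2-TZVP//B3LYP-D3(BJ)/def2-SVP in the gas phase that comes to 2.0 kcal/mol. Set against that number, the blind forecast of 6.0 kcal/mol for the barrier in electronic energy above the complex of the two partners at ωB97M-V/def2-TZVP//B3LYP-D3(BJ)/def2-SVP in the gas phase was 4.0 kcal/mol too high.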